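Let us put the step on the board: `[H]/[C-:8]=[NH+:7]/C(N)N(C)C[CH3:3]>>CN1C[CH2:3][CH2:8][NH:7]C1N`. Look first at what sits around the reacting atoms. C8 carries one hydrogen and a formal negative charge, and a double bond joins it to N7, which has a hydrogen of its own and a formal positive charge. N7 is bonded to a carbon that holds an amino group and a tertiary nitrogen. That nitrogen has a methyl group and an ethyl group. C3 is the terminal carbon of the ethyl group, and H3 is one of its three hydrogens.

On the right of the arrow we have a ring of six atoms: the tertiary nitrogen, its methylene, C3, C8, N7 and the carbon with the amino group. So H3 has to leave C3 and end on C8. C3-H3 breaks, C8-H3 forms, C8-C3 forms, and C8-N7 drops to a single bond.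

The calculation locates a saddle point for this step in which C3, C8 and H3 form a ring of three atoms, with C8-N7 outside it. We hold the saddle point and the minima on both sides as optimised at B3LYP-D3(BJ)/def2-SVP, and every other level here is a single point on those geometries. How high is the barrier, what is the reaction energy, and how far do these numbers differ from level to level?

The level is B3LYP-D3(BJ)/def2-SVP in the gas phase and the energies are given in electronic energy, unless something else is named; a barrier is counted from the minimum at the reactant end of the path. For this step the calculation gives a barrier in electronic energy above the minimum at the reactant end of the path at B3LYP-D3(BJ)/def2-SVP in the gas phase that comes to 31.0 kcal/mol. Between the open chain and the ring we have a reaction energy in electronic energy between the minima at the two ends of the path at B3LYP-D3(BJ)/def2-SVP in the gas phase that comes to -47.8 kcal/mol.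

Next on the board is a level that keeps the basis set we started from. What does the barrier come to now? We find a barrier in electronic energy above the minimum at the reactant end of the path at B3LYP/def2-SVP//B3LYP-D3(BJ)/def2-SVP in the gas phase that comes to 32.4 kcal/mol. Set against B3LYP-D3(BJ)/def2-SVP, B3LYP/def2-SVP//B3LYP-D3(BJ)/def2-SVP raises the barrier, counted from the minimum at the reactant end of the path, by 1.3 kcal/mol, both in electronic energy in the gas phase. The step here carries a reaction energy in electronic energy between the minima at the two ends of the path at B3LYP/def2-SVP//B3LYP-D3(BJ)/def2-SVP in the gas phase that comes to -46.9 kcal/mol.

Now we turn to M06-2X/def2-TZVP, where the basis set is different as well. Again we ask for the barrier, and this time we read a barrier in electronic energy above the minimum at the reactant end of the path at M06-2X/def2-TZVP//B3LYP-D3(BJ)/def2-SVP in the gas phase that comes to 37.2 kcal/mol. Set against B3LYP-D3(BJ)/def2-SVP, M06-2X/def2-TZVP//B3LYP-D3(BJ)/def2-SVP raises the barrier, counted from the minimum at the reactant end of the path, by 6.1 kcal/mol, both in electronic energy in the gas phase. For the two ends of the step we have a reaction energy in electronic energy between the minima at the two ends of the path at M06-2X/def2-TZVP//B3LYP-D3(BJ)/def2-SVP in the gas phase that comes to -48.0 kcal/mol.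

One level remains, and it keeps the basis set of the one before it. What stands on the board for the barrier this time? We write down a barrier in electronic energy above the minimum at the reactant end of the path at ωB97M-V/def2-TZVP//B3LYP-D3(BJ)/def2-SVP in the gas phase that comes to 37.4 kcal/mol. Set against B3LYP-D3(BJ)/def2-SVP, ωB97M-V/def2-TZVP//B3LYP-D3(BJ)/def2-SVP raises the barrier, counted from the minimum at the reactant end of the path, by 6.3 kcal/mol, both in electronic energy in the gas phase. Beside it goes a reaction energy in electronic energy between the minima at the two ends of the path at ωB97M-V/def2-TZVP//B3LYP-D3(BJ)/def2-SVP in the gas phase that comes to -47.5 kcal/mol.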